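A first look, with nothing but the drawing: `F[B:1](F)[CH2:9]/[CH:8]=[CH:4]/c1ccccc1>>F[B:1](F)[C@H:4](c1ccccc1)[CH:8]=[CH2:9]`. The forecaster thought at once of the boron atom moving along the three-carbon chain. As drawn, from left to right, this step is a 1,3-borotropic shift of an allylboron compound.

I read the drawing before anything else. On the left, B1 carries two fluorines and sits on C9. C9 is joined to C8, and C8 is double-bonded to C4, which bears the phenyl group. On the right, B1 sits on C4 and the double bond lies between C8 and C9. So B1-C4 forms and B1-C9 breaks. C9-C8 rises to a double bond. C8-C4 drops to a single bond.

Now I follow the forecaster's reasoning. The forecaster reasoned that the empty orbital on boron would ease the shift. It argued that the two fluorines should make boron a stronger Lewis acid. That stronger pull on the pi bond should lower the barrier somewhat. The forecaster judged the barrier from these points and wrote down one figure. The forecaster reasoned that the phenyl group on C4 would give up its conjugation with the double bond. The forecaster concluded that the product would be less stable than the reactant. The forecaster judged that the transition state would be central. Both bonds to boron should be stretched there. The forecaster expected B1-C4 to be the longer of the two. It guessed a length for each.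

Now the calculation. I begin at the saddle point, and I commit to one question at a time. The optimised structure has a single imaginary frequency of 495i cm-1. What does that motion do to the two bonds at boron? B1-C4 makes up 43% of the stretching of the two forming and breaking bonds in the imaginary mode, and B1-C9 makes up 57% of the stretching of the two forming and breaking bonds in the imaginary mode. Along the path the bonds change in one stage.

Next, the bond that breaks. In the calculation it starts as B1-C9 at 1.57 Å at the reactant end of the path. At the saddle point I find B1-C9 at 1.87 Å at the transition state. The forecast of 2.10 Å for B1-C9 is 0.23 Å longer than the calculated value.

Then the bond that forms. I take its end point from the computed path: B1-C4 at 1.57 Å at the product end of the path. The saddle point has B1-C4 at 1.81 Å at the transition state. The forecast of 2.20 Å for B1-C4 is 0.39 Å longer than the calculated value. The guess that B1-C4 would be longer than B1-C9 does not hold: at the saddle point it is the shorter bond.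

That settles the lengths. I turn to the energies. Barriers are counted from the reactant at its lowest located minimum; unless something else is named they are given in electronic energy with zero-point energy, in the gas phase, at PBE0-D3(BJ)/def2-TZVP//B3LYP-D3(BJ)/def2-SVP. The two ends of the step are separated by a reaction energy of 6.9 kcal/mol in electronic energy with zero-point energy between the separate, relaxed molecules of the two sides at PBE0-D3(BJ)/def2-TZVP//B3LYP-D3(BJ)/def2-SVP in the gas phase. How high is the climb? The calculation gives a 29.7 kcal/mol barrier in electronic energy with zero-point energy above the reactant at its lowest located minimum at PBE0-D3(BJ)/def2-TZVP//B3LYP-D3(BJ)/def2-SVP in the gas phase. The blind forecast of 20.0 kcal/mol for the barrier in electronic energy with zero-point energy above the reactant at its lowest located minimum at PBE0-D3(BJ)/def2-TZVP//B3LYP-D3(BJ)/def2-SVP in the gas phase lies 9.7 kcal/mol under the calculated value.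

Now the electrons. By bond order is meant the Wiberg bond order in the IAO basis, by charge the IAO charge, at B3LYP-D3(BJ)/def2-SVP. At the saddle point, the two bonds at boron stand as B1-C4 with a bond order of 0.53 at the transition state and B1-C9 with a bond order of 0.49. The chain itself shows C9-C8 with a bond order of 1.32 and C8-C4 with a bond order of 1.21.

I go through the charges atom by atom, each beside its own starting value. Boron goes from a charge of 0.74 e on B1 at the reactant end of the path to a charge of 0.67 e on B1 at the transition state. The carbon that lets go of boron goes from a charge of -0.44 e on C9 at the reactant end of the path to a charge of -0.35 e on C9 at the transition state. The carbon that receives boron goes from a charge of -0.14 e on C4 at the reactant end of the path to a charge of -0.22 e on C4 at the transition state.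

One question remains: where on the path does the saddle point stand? B1-C4 stands at 56% of its change in bond order, and B1-C9 stands at 50% of its change in bond order. On average the two forming and breaking bonds stand at 53% of their change in bond order. The blind forecast that the transition state would be central holds: this is a central transition state.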